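Which bonds have to change in `c1(ccc(nc1)C(F)(F)F)CNc1[c:3]c(N(C[CH:4]=[CH2:9])C(c2n3c(nc2)cccn3)=O)c(C)cc1>>C1N(C(=O)c2n3c(nc2)cccn3)c2c(C)ccc([c:3]2[CH2:9][CH:4]1)NCc1ccc(C(F)(F)F)nc1`? C9-C3 forms, and no bond is drawn as breaking. C9-C4 falls to a single bond. What happens here is a closure of a six-membered ring by an aryl radical at an allyl group.

What sits on these atoms has to be read off the drawing. C3 carries no hydrogen and stands in the benzene ring between two substituted carbons: one bears the secondary amine with its pyridylmethyl arm, the other bears the amide nitrogen. That nitrogen holds the allyl group and the carbonyl of the fused bicyclic acyl group. C4 is the inner alkene carbon, joined to the methylene on nitrogen, and C9 is the terminal methylene. In the product C4 bears the unpaired electron, and C3 and C9 are joined inside the new ring.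

Two things have to be known about the transition state before any energy means anything. How close are C9 and C3 there? The saddle point has C9-C3 of length 2.35 Å at the saddle point, and the product has C9-C3 at 1.51 Å at the path's end. How long is C9-C4 across the three structures? The computation returns C9-C4 of length 1.32 Å at the path's reactant end, C9-C4 measuring 1.34 Å at the saddle point and C9-C4 measuring 1.49 Å at the product end.

Now, how large is the barrier? Throughout, the zero is the reactant-side minimum, in gas-phase free energy (low modes treated after Grimme, at 298 K and 1 atm). Behind both energies and geometries stands OrbMol v2 (a neural network potential). The closure of the ring has a barrier of 5.0 kcal/mol. And where does the step finish? The calculation shows a -37.5 kcal/mol reaction energy, between the minima at either end. The barrier comes from a single starting conformer. The potential was fitted to ωB97M-V/def2-TZVPD.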